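In `CC(=O)[N-:2][N+:1](C)=[CH2:5].CO/[CH:7]=[CH:9]/C>>CO[C@H:7]1[N:2](C(C)=O)[N:1](C)[CH2:5][C@@H:9]1C` the acetyl group sits on N2, while N1 carries a methyl group and the methylene end C5, the methoxy group sits on C7 and a methyl group sits on C9. The new bonds C5-C9 and N2-C7 must form, and the drawn C5-N1 and C9-C7 double bonds drop to single bonds. The drawn product `CO[C@@H]1[C@@H](C)CN(C)N1C(C)=O` holds a five-membered ring. As drawn, from left to right, this step is a 1,3-dipolar cycloaddition of an azomethine imine to an alkene.

What could be said from these drawings alone? The forecaster reasoned that the methoxy group raises the highest occupied orbital of the alkene. It reasoned that the acetyl group lowers the empty orbital of the dipole. The barrier should therefore sit below that of an unactivated alkene with the same dipole. The forecaster thought the trans alkene would add some cost by forcing one substituent toward the dipole. The forecaster argued that two new sigma bonds should outweigh the lost carbon-carbon pi bond and the delocalized dipole. It assumed that four neighbouring substituted ring positions would take some of that gain back. It also assumed, mistakenly, that the acyl nitrogen would give up its conjugation as it pyramidalizes; in the product this is an amide nitrogen, still conjugated with the acetyl group.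

How high is the climb, then, and from where is it counted? The terms come ahead of any figure: unless something else is named, an energy here is an electronic energy at ωB97M-V/def2-TZVP on geometries from B3LYP-D3(BJ)/def2-SVP in the gas phase and a barrier is counted from the separated molecules. The calculation gives a barrier that comes to 10.8 kcal/mol in electronic energy above the separated molecules at ωB97M-V/def2-TZVP//B3LYP-D3(BJ)/def2-SVP in the gas phase. On the height alone, the blind forecast of 17.0 kcal/mol for the barrier in electronic energy above the separated molecules at ωB97M-V/def2-TZVP//B3LYP-D3(BJ)/def2-SVP in the gas phase proved 6.2 kcal/mol too high.

A second starting point is the complex of the two partners. Counting from it yields a barrier that comes to 12.0 kcal/mol in electronic energy above the complex of the two partners at ωB97M-V/def2-TZVP//B3LYP-D3(BJ)/def2-SVP in the gas phase. How far apart do the two zeros lie? Counted from the complex of the two partners the barrier in electronic energy at B3LYP-D3(BJ)/def2-SVP in the gas phase is 2.7 kcal/mol higher than counted from the separated molecules. The depth of the complex is no sharp number here: in a double-zeta basis close partners borrow each other's basis functions, and that lowers both the complex and the transition state by a few kcal/mol against the separated molecules.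

What does the height owe to the method, with the geometries left alone? With the saddle point and the minima on both sides kept as optimised at B3LYP-D3(BJ)/def2-SVP, the barrier in electronic energy above the separated molecules in the gas phase comes to 5.3 kcal/mol at B3LYP-D3(BJ)/def2-SVP, 9.3 kcal/mol at B3LYP-D3(BJ)/def2-TZVP, 11.6 kcal/mol at M06-2X/def2-TZVP, 7.7 kcal/mol at ωB97X-D/def2-SVP and 10.8 kcal/mol at ωB97M-V/def2-TZVP. One shift concerns the basis: with B3LYP-D3(BJ)/def2-SVP as the reference, B3LYP-D3(BJ)/def2-TZVP//B3LYP-D3(BJ)/def2-SVP gives a barrier, counted from the separated molecules, that is 4.0 kcal/mol higher, in electronic energy in the gas phase. Another concerns functional and basis: with B3LYP-D3(BJ)/def2-SVP as the reference, M06-2X/def2-TZVP//B3LYP-D3(BJ)/def2-SVP gives a barrier, counted from the separated molecules, that is 6.3 kcal/mol higher, in electronic energy in the gas phase. A third concerns the functional alone: with B3LYP-D3(BJ)/def2-SVP as the reference, ωB97X-D/def2-SVP//B3LYP-D3(BJ)/def2-SVP gives a barrier, counted from the separated molecules, that is 2.4 kcal/mol higher, in electronic energy in the gas phase.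

And a change of medium? Going from the gas phase to a conductor-like polarizable continuum model of acetonitrile at B3LYP-D3(BJ)/def2-SVP, in electronic energy, raises the barrier, counted from the separated molecules, by 1.1 kcal/mol. A second continuum comes next: going from the gas phase to a conductor-like polarizable continuum model of toluene at B3LYP-D3(BJ)/def2-SVP, in electronic energy, moves the barrier, counted from the separated molecules, by 0.6 kcal/mol: the two values count as about the same.

Where does the step lead? The step has a reaction energy that comes to -52.5 kcal/mol in electronic energy between the separate, relaxed molecules of the two sides at ωB97M-V/def2-TZVP//B3LYP-D3(BJ)/def2-SVP in the gas phase. The blind forecast of -33.0 kcal/mol for the reaction energy in electronic energy between the separate, relaxed molecules of the two sides at ωB97M-V/def2-TZVP//B3LYP-D3(BJ)/def2-SVP in the gas phase proved 19.5 kcal/mol too high. The path has a reaction energy that comes to -47.2 kcal/mol in electronic energy between the minima at the two ends of the path at ωB97M-V/def2-TZVP//B3LYP-D3(BJ)/def2-SVP in the gas phase. The same path also shows a reaction energy that comes to -42.1 kcal/mol in electronic energy between the minima at the two ends of the path at B3LYP-D3(BJ)/def2-SVP in the gas phase.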